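Take this reaction with me, reading it from left to right: `C[C:9](C)=[S+:8][O-:3].Fc1cc(F)cc([C:7]#[CH:4])c1>>C[C:9]1(C)[S:8][O:3][CH:4]=[C:7]1c1cc(F)cc(F)c1`. The step drawn here, read from left to right, is a 1,3-dipolar cycloaddition of a sulfine (a thiocarbonyl oxide) to an alkyne.

Which bonds have to be made, and which broken? Two bonds form, C9-C7 and O3-C4, and each joins one molecule to the other. Does any bond break outright? None does. C9-S8 drops to a single bond, and C7-C4, a triple bond on the left, stands as a double bond on the right. S8-O3 is drawn single on both sides.

Now look at each molecule. What is the sulfine? It is the small molecule `C[C:9](C)=[S+:8][O-:3]`: C9 carries two methyl groups and a double bond to S8, S8 carries the formal positive charge, and O3, bonded to S8 alone, carries the formal negative charge. The atoms C9, S8 and O3 make a chain, and its two ends are the atoms that take up the new bonds. What is the alkyne? It is `[CH:4]#[C:7]c1cc(F)cc(F)c1`, with a hydrogen on C4 and an aromatic ring on C7. That ring is a phenyl ring with fluorine at both positions meta to C7.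

Which end meets which? C7, the carbon with the ring, meets C9, the carbon with the two methyl groups, and C4, the carbon with the hydrogen, meets O3. At the saddle point the reacting atoms C9, S8, O3, C4 and C7 form a ring of five atoms.

What is new in the product? It is a neutral molecule with a five-membered ring in which C9 bears both methyl groups, C7 the fluorinated ring and C4 its hydrogen.

Both barriers are electronic energies in the gas phase, counted from the separated molecules, on geometries from B3LYP-D3(BJ)/def2-SVP. -10.2 kcal/mol: by so much this step's barrier moves from B3LYP/def2-SVP, 21.6 kcal/mol, to B3LYP-D3(BJ)/def2-SVP, 11.4 kcal/mol. The class's own record, 511 steps computed alike: a median move of -8.9 kcal/mol, eight of ten from -10.6 kcal/mol to -6.8 kcal/mol: this step lies inside that span. For a next step of this class computed alike: add the class's median to the barrier at B3LYP/def2-SVP and allow for 2.1 kcal/mol: so near the sum came to the barrier at B3LYP-D3(BJ)/def2-SVP in eight of ten or more of these steps. Tried on this step: 12.7 kcal/mol expected, 11.4 kcal/mol found at B3LYP-D3(BJ)/def2-SVP: off by 1.3 kcal/mol, inside the allowance. Oxidised sulfur needs a larger basis than def2-SVP. This step's barrier is better taken from ωB97M-V/def2-TZVP, which on the same geometries gives 22.8 kcal/mol.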